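Question: for the addition of `[CH:7]#[CH:4]` to `N#C[C-:6]=[N+:9]=[O:8]`, which gives `N#Cc1ccon1`, follow the changing bonds along the reaction path and state where the transition state lies and how high the barrier is.

Answer. Two new bonds have to be made: C6-C7 forms and C4-O8 forms. The labelled reaction is `N#C[C-:6]=[N+:9]=[O:8].[CH:7]#[CH:4]>>N#C[c:6]1[cH:7][cH:4][o:8][n:9]1`. In the reactant `N#C[C-:6]=[N+:9]=[O:8]` the carbon C6 carries the cyano group and a formal negative charge, the nitrogen N9 next to it carries a formal positive charge, and O8 ends the chain of three atoms. The partner `[CH:7]#[CH:4]` brings the two carbons C7 and C4, joined by a triple bond. Nothing is broken outright. C4-C7 remains as a ring bond in the product, where it is drawn as part of the delocalised ring, and C6-N9 and O8-N9 likewise stay as ring bonds. The product `N#C[c:6]1[cH:7][cH:4][o:8][n:9]1` is a ring of five atoms with the cyano group still on C6. At the transition state the reacting atoms C6, C7, C4, O8 and N9 also form a ring of five atoms.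

Three things are open. Does the path run through one stage or through several? Where on the path does the transition state lie? How high is the barrier?

Two conventions are needed for what comes next. For the bonds, the bond orders are of Wiberg's kind, in the IAO basis. For the energies, energies are given in electronic energy at B3LYP-D3(BJ)/def2-SVP in the gas phase, unless something else is named, and a barrier is counted from the complex of the two partners.

As to the number of stages, the path has a single stage.

Now the walk along the path, starting at the reactant end. The things to look at there are the two gaps that have to close, one between C6 and C7 and one between C4 and O8, and the energy that goes with them. The calculation finds that at 2% of the stretch of the path in which the bonds change the electronic energy at B3LYP-D3(BJ)/def2-SVP in the gas phase is 9.7 kcal/mol above the complex of the two partners, with C6-C7 at 2.50 Å (bond order 0.08), C4-O8 at 2.55 Å (0.06).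

The next thing to look for is the top of the profile. Its place is given on the same scale of bond change: the transition state comes at 22% of the stretch of the path in which the bonds change. In terms of progress, judged by how far the bond changes have come, the transition state is early. The two gaps and the energy at the top are these: at 22% of the stretch of the path in which the bonds change the electronic energy at B3LYP-D3(BJ)/def2-SVP in the gas phase is 13.8 kcal/mol above the complex of the two partners, with C6-C7 at 2.22 Å (bond order 0.26), C4-O8 at 2.38 Å (0.19).

The height of the top is the answer to the third question. The path's own profile has a barrier of 13.8 kcal/mol in electronic energy above the complex of the two partners at B3LYP-D3(BJ)/def2-SVP in the gas phase. A second energy evaluation on the same geometries yields a barrier of 16.0 kcal/mol in electronic energy above the complex of the two partners at ωB97M-V/def2-TZVP//B3LYP-D3(BJ)/def2-SVP in the gas phase.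

How far along does each new bond reach its midpoint? For the carbon-carbon bond, C6-C7 is half changed at 43% of the stretch of the path in which the bonds change. For the carbon-oxygen bond, C4-O8 is half changed at 55% of that stretch.

What remains is the product end, where the ring of the product stands and the same two distances, their bond orders and the energy are to be read again: at 98% of the stretch of the path in which the bonds change the electronic energy at B3LYP-D3(BJ)/def2-SVP in the gas phase is 71.8 kcal/mol below the complex of the two partners, with C6-C7 at 1.46 Å (bond order 1.17), C4-O8 at 1.48 Å (1.06).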